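Bonds to make and break, by label, in `C[C:3]1=[C:9](c2cccc([N+](=O)[O-])c2)[CH2:4][O:1][S@@:2](=O)[CH2:7]1>>C[C:3]([C:9](c1cccc([N+](=O)[O-])c1)=[CH2:4])=[CH2:7].O=[S:2]=[O:1]`: C7-S2 and C4-O1 break, and the bonds that gain order join atoms already bonded. The step drawn here, read from left to right, is a retro-hetero-Diels-Alder loss of sulfur dioxide from a sultine to a diene.

The left side is one molecule, the sultine `C[C:3]1=[C:9](c2cccc([N+](=O)[O-])c2)[CH2:4][O:1][S@@:2](=O)[CH2:7]1`: a six-membered ring running C3, C9, C4, O1, S2, C7 and back to C3, with a double bond between C3 and C9. S2 is a stereocentre as drawn, and it has three partners: O1 and C7 in the ring, plus a second oxygen outside the ring, double-bonded to it. C3 carries a methyl group. C9 carries a phenyl ring with a nitro group in the meta position. C4 and C7 are methylene carbons, C4 on the side of the aryl group and C7 on the side of the methyl group.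

The right side is two molecules, the open-chain diene `[CH2:7]=[C:3](C)[C:9](=[CH2:4])c1cccc([N+](=O)[O-])c1` and sulfur dioxide `O=[S:2]=[O:1]`. C7-C3 rises to a double bond and C9-C4 rises to a double bond. C7 and C4 are the two terminal methylene ends of the diene. C3-C9 drops to a single bond, the link between the two new double bonds. O1-S2 rises to a double bond, and S2 now has two oxygens as its only partners, each double-bonded, with its stereocentre gone.

The energies are electronic, in the gas phase; both levels are run on one set of geometries, from B3LYP-D3(BJ)/def2-SVP; each reaction energy is taken between the separate, relaxed molecules of the two sides. From B3LYP-D3(BJ)/def2-SVP to B3LYP-D3(BJ)/def2-TZVP this step's reaction energy goes from 16.5 kcal/mol to 6.0 kcal/mol: the reaction energy shifts by -10.5 kcal/mol. Within the class, over 326 counted steps, the same change of level shifts the reaction energy by -10.8 kcal/mol in the median, by -11.6 kcal/mol to -10.1 kcal/mol in eight of ten; this step is among those counted and lies inside that span. For a further step in this class, its reaction energy at B3LYP-D3(BJ)/def2-SVP less 10.8 kcal/mol stands for the one at B3LYP-D3(BJ)/def2-TZVP, allowing 0.8 kcal/mol, that span's farthest reach from its median; that margin is on the change of level alone. This step by the rule: 16.5 kcal/mol less 10.8 kcal/mol comes to 5.7 kcal/mol; the value computed at B3LYP-D3(BJ)/def2-TZVP is 6.0 kcal/mol; the difference, 0.3 kcal/mol, is inside the margin.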